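Two bonds have to be made in `C/[N+:3]([O-:8])=[CH:7]/c1ccc(Cl)cc1.C[C:5]#[C:4]C(F)(F)F>>C[N:3]1[O:8][C:5](C)=[C:4](C(F)(F)F)[C@H:7]1c1ccc(Cl)cc1`: C7-C4 and O8-C5. On the left, C7 carries the chlorophenyl group and is doubly bonded to the formally positive N3, which also holds a methyl group and the formally negative O8. In the alkyne, C5 carries a methyl group and C4 the trifluoromethyl group. C7-N3 drops to a single bond. C4-C5 is a triple bond on the left and a double bond on the right. The new ring has five members: N3, O8, C5, C4 and C7. As drawn, from left to right, this step is a 1,3-dipolar cycloaddition of a nitrone to an alkyne. At the saddle point, the reacting atoms form a ring of five atoms.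

How high is the barrier to that saddle point, and how far does its number differ from one level to another? What of the reaction energy? The saddle point and the minima on both sides were optimised at B3LYP-D3(BJ)/def2-SVP, and each further level here is a single point on those structures. The level is B3LYP-D3(BJ)/def2-SVP in the gas phase, the energies are given in electronic energy and a barrier is counted from the separated molecules, unless something else is named. The calculation finds a barrier that comes to 5.8 kcal/mol above the separated molecules, in electronic energy at B3LYP-D3(BJ)/def2-SVP in the gas phase. The step as a whole carries a -50.6 kcal/mol reaction energy between the separate, relaxed molecules of the two sides, in electronic energy at B3LYP-D3(BJ)/def2-SVP in the gas phase.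

What comes out when the basis set alone is exchanged? The saddle point now stands at a barrier that comes to 5.5 kcal/mol above the separated molecules, in electronic energy at B3LYP-D3(BJ)/6-31G(d)//B3LYP-D3(BJ)/def2-SVP in the gas phase. For the step as a whole, the figure is a -51.6 kcal/mol reaction energy between the separate, relaxed molecules of the two sides, in electronic energy at B3LYP-D3(BJ)/6-31G(d)//B3LYP-D3(BJ)/def2-SVP in the gas phase. Set against B3LYP-D3(BJ)/def2-SVP, B3LYP-D3(BJ)/6-31G(d)//B3LYP-D3(BJ)/def2-SVP moves the barrier, counted from the separated molecules, by 0.3 kcal/mol: the two values count as about the same; both barriers are in electronic energy in the gas phase.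

The next case keeps that basis set and leaves out the dispersion term. Here the saddle point comes out at a barrier that comes to 15.2 kcal/mol above the separated molecules, in electronic energy at B3LYP/6-31G(d)//B3LYP-D3(BJ)/def2-SVP in the gas phase. The two sides of the step are then separated by a -42.7 kcal/mol reaction energy between the separate, relaxed molecules of the two sides, in electronic energy at B3LYP/6-31G(d)//B3LYP-D3(BJ)/def2-SVP in the gas phase. Set against B3LYP-D3(BJ)/def2-SVP, B3LYP/6-31G(d)//B3LYP-D3(BJ)/def2-SVP raises the barrier, counted from the separated molecules, by 9.4 kcal/mol; both barriers are in electronic energy in the gas phase.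

One case remains, with another functional and another basis set. It places the saddle point at a barrier that comes to 10.1 kcal/mol above the separated molecules, in electronic energy at PBE0-D3(BJ)/def2-TZVP//B3LYP-D3(BJ)/def2-SVP in the gas phase. The step as a whole here carries a -50.7 kcal/mol reaction energy between the separate, relaxed molecules of the two sides, in electronic energy at PBE0-D3(BJ)/def2-TZVP//B3LYP-D3(BJ)/def2-SVP in the gas phase. Set against B3LYP-D3(BJ)/def2-SVP, PBE0-D3(BJ)/def2-TZVP//B3LYP-D3(BJ)/def2-SVP raises the barrier, counted from the separated molecules, by 4.3 kcal/mol; both barriers are in electronic energy in the gas phase.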